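Start with what sits where. In the diene `Br/[CH:6]=[CH:7]/[CH:2]=[CH2:8]` the bromine stands on C6, one end of the chain C6, C7, C2, C8, and the other end, C8, is a bare methylene. In `CC(=O)[C:5](C)=[CH2:4]` the carbon C5 carries both a methyl group and an acetyl group, and its neighbour C4 is a bare methylene. So each molecule brings one substituted reacting end and one bare reacting end.

That gives a fork with two pairings. The ortho paths close C8-C4 and C6-C5. The meta paths close C8-C5 and C6-C4. In every path C2-C7 rises to a double bond, while C8-C2, C7-C6 and C4-C5 each drop to a single bond. The reacting atoms form a ring of six atoms at the transition state, with the acetyl carbonyl group s-cis to the reacting C4-C5 double bond in all four paths. Each pairing comes as an endo path and an exo path. The endo ortho path leads to `CC(=O)[C@@]1(C)CCC=C[C@H]1Br`, the exo meta path to `CC(=O)[C@]1(C)CC=C[C@@H](Br)C1`, the exo ortho path to `CC(=O)[C@]1(C)CCC=C[C@H]1Br` and the endo meta path to `CC(=O)[C@]1(C)CC=C[C@H](Br)C1`.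

From the structures one would expect the acetyl group on C5 to withdraw electron density and make C4 the more reactive end of that molecule. The forecaster reasoned that the bromine lone pair on C6 would push density toward C8. It reasoned that C8 should then pair with C4 and C6 with C5. The forecaster thought that a bond between the substituted C5 and the bromine-bearing C6 would work against this. The forecaster expected that the ortho paths would stay below the meta paths. The forecaster reasoned that the acetyl group would be worse placed over the diene than away from it. The forecaster expected that exo would lie below endo in both pairings.

The level is ωB97M-V/def2-TZVP//B3LYP-D3(BJ)/def2-SVP in the gas phase and the energies are given in electronic energy, unless something else is named; a barrier is counted from the separated molecules. The blind forecast that the barriers would rise in the order the exo ortho path, the endo ortho path, the exo meta path and the endo meta path holds as far as the calculation tells them apart: in rising order of the barrier in electronic energy above the separated molecules at ωB97M-V/def2-TZVP//B3LYP-D3(BJ)/def2-SVP in the gas phase: the exo ortho path, 17.4 kcal/mol, and the endo ortho path, 17.6 kcal/mol, about the same; the exo meta path, 19.4 kcal/mol, and the endo meta path, 19.5 kcal/mol, about the same.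

Inside the ortho pair, the barrier in electronic energy above the separated molecules at ωB97M-V/def2-TZVP//B3LYP-D3(BJ)/def2-SVP in the gas phase of the exo ortho path and that of the endo ortho path lie 0.2 kcal/mol apart, which counts as about the same. The exo ortho path and the endo ortho path lie too close to name a winner. Across the exo members, the barrier in electronic energy above the separated molecules at ωB97M-V/def2-TZVP//B3LYP-D3(BJ)/def2-SVP in the gas phase of the exo ortho path lies 2.0 kcal/mol below that of the exo meta path. The whole series spans a range of 2.1 kcal/mol between the lowest and the highest value of the barrier in electronic energy above the separated molecules at ωB97M-V/def2-TZVP//B3LYP-D3(BJ)/def2-SVP in the gas phase in the series.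

Now the transition states. By bond order is meant the Wiberg bond order in the IAO basis, by charge the IAO charge, at B3LYP-D3(BJ)/def2-SVP. The transition state is early in all four paths.

On the ortho side the bonds to watch are C8-C4 and C6-C5. C8-C4 stands at 49% of its change in bond order at the transition state of the endo ortho path, and C6-C5 stands at 18% of its change in bond order. At the transition state of the endo ortho path, C8-C4 is further along than C6-C5. C8-C4 stands at 48% of its change in bond order at the transition state of the exo ortho path, and C6-C5 stands at 21% of its change in bond order.

On the meta side the bonds to watch are C8-C5 and C6-C4. C8-C5 stands at 27% of its change in bond order at the transition state of the exo meta path, and C6-C4 stands at 42% of its change in bond order. At the transition state of the exo meta path, C8-C5 is less advanced than C6-C4. C8-C5 stands at 26% of its change in bond order at the transition state of the endo meta path, and C6-C4 stands at 43% of its change in bond order.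

Charges next, with one path from each pairing. The calculation has -0.24 e on C8 at the transition state of the endo ortho path, -0.23 e on C4 and -0.04 e on C5. For the other pairing it has -0.26 e on C8 at the transition state of the exo meta path, -0.24 e on C4 and -0.04 e on C5. At the bromine-bearing carbon, in rising order of the charge on C6 at the transition state: the endo ortho path, -0.21 e, and the exo ortho path, -0.20 e, about the same; the endo meta path, -0.16 e, and the exo meta path, -0.16 e, about the same.

Does the charge on C6 at the transition state go along with the barrier?

Among the four paths, in every pair that differs in both, the lower barrier in electronic energy above the separated molecules at ωB97M-V/def2-TZVP//B3LYP-D3(BJ)/def2-SVP in the gas phase goes with the more negative charge on C6 at the transition state.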